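What happens to the bonds of these two molecules on the way through the transition state of this step, and how high is its barrier?

The step as drawn is `COC(=O)[C:3]#[N+:6][S-:4].CC[C:2]#[C:9]C(=O)OC>>CC[c:2]1[c:3](C(=O)OC)[n:6][s:4][c:9]1C(=O)OC`. In the first molecule an ester group sits on C3, which is joined by a triple bond to N6, and N6 is bonded to S4. N6 carries the formal positive charge and S4 the formal negative charge. In the second molecule an ethyl group sits on C2, an ester group sits on C9, and a triple bond joins C2 and C9. As drawn, from left to right, this step is a 1,3-dipolar cycloaddition of a nitrile sulfide to an alkyne. Partner A is `COC(=O)[C:3]#[N+:6][S-:4]`, which bears C3, S4 and N6, and partner B is `CC[C:2]#[C:9]C(=O)OC`, which bears C2 and C9. C3-C2 and S4-C9 are the two bonds that form, and no bond breaks as drawn. The product as drawn holds a five-membered ring, with an ethyl group and two ester groups on its carbons.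

The forecaster reasoned that the ester on C3 would make C3 the electrophilic end of partner A. From the structures one would expect the ester on C9 to leave C2 electron-poor and C9 comparatively electron-rich. C3 meeting C2 and S4 meeting C9 should then be an electronically mismatched pairing. The forecaster reasoned that this mismatch and the ethyl group next to C2 would raise the barrier. It reasoned that the stiffer carbon-carbon bond would be further along than S4-C9. The forecaster expected C3-C2 to be the shorter contact, and it expected S4-C9 to be the long, soft one.

Now to the calculation. The path has a single stage. The saddle point shows C3-C2 at 2.51 Å and S4-C9 at 2.65 Å at the transition state, and the structure has a single imaginary frequency of 241i cm-1. For the carbon-carbon contact, the blind forecast of 2.25 Å for C3-C2 at the transition state was 0.26 Å too short. The forecast of 2.55 Å for S4-C9 was 0.10 Å too short, which counts as a hit. The new ring in the product has C3-C2 measuring 1.44 Å at the product end of the path and S4-C9 measuring 1.74 Å.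

How far has each bond come? Here charges are IAO charges and bond orders are Wiberg bond orders in the IAO basis, at B3LYP-D3(BJ)/def2-SVP. The two forming bonds stand at a bond order of 0.17 for C3-C2 at the transition state and a bond order of 0.19 for S4-C9. The two bonds drawn as triple bonds stand at a bond order of 2.15 for C3-N6 and a bond order of 2.53 for C2-C9. On the progress of the new bonds, C3-C2 has covered 14% of the way to its product bond order, and S4-C9 has covered 16% of the way to its product bond order. The blind forecast that C3-C2 would be further along than S4-C9 at the transition state does not hold: at the transition state, S4-C9 and C3-C2 are about equally far along. Across the pair, the two forming bonds have made 15% of their change in bond order on average at the transition state, and this is an early transition state.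

Which partner gives up electrons? Partner A has given up 0.06 e of charge at the transition state, and partner B has taken up 0.06 e of charge at the transition state.

The energies come last, and the level is ωB97M-V/def2-TZVP//B3LYP-D3(BJ)/def2-SVP in the gas phase and the energies are given in electronic energy with zero-point energy, unless something else is named; a barrier is counted from the complex of the two partners. For the height of the climb, the calculation gives a barrier of 10.6 kcal/mol in electronic energy with zero-point energy above the complex of the two partners at ωB97M-V/def2-TZVP//B3LYP-D3(BJ)/def2-SVP in the gas phase. The blind forecast of 14.0 kcal/mol for the barrier in electronic energy with zero-point energy above the complex of the two partners at ωB97M-V/def2-TZVP//B3LYP-D3(BJ)/def2-SVP in the gas phase was 3.4 kcal/mol too high. As for the cost of bending each partner into shape, the 11.6 kcal/mol of electronic energy to distort partner A, the 9.1 kcal/mol of electronic energy to distort partner B and the electronic interaction energy of -15.3 kcal/mol between them add up to the barrier of 5.4 kcal/mol in electronic energy above the separated molecules at B3LYP-D3(BJ)/def2-SVP in the gas phase.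

The step ends with a -89.8 kcal/mol reaction energy in electronic energy with zero-point energy between the minima at the two ends of the path at ωB97M-V/def2-TZVP//B3LYP-D3(BJ)/def2-SVP in the gas phase.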